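`C[n:6]1[n:2][n:9][c:7](-c2ccccc2C2CC2)[n:1]1`

The bonds at stake are C7-N9, N6-N2, C7-N1 and N2-N9, in the reaction `C[n:6]1[n:2][n:9][c:7](-c2ccccc2C2CC2)[n:1]1>>C[N-:6][N+:1]#[C:7]c1ccccc1C1CC1.[N:2]#[N:9]`. As drawn, from left to right, this step is a loss of dinitrogen from a 2,5-disubstituted tetrazole to a nitrile imine.

What is the reactant? It is `C[n:6]1[n:2][n:9][c:7](-c2ccccc2C2CC2)[n:1]1`, a ring of five atoms: four nitrogens and one carbon. Going round the ring, N6 is joined to N2, N2 to N9, N9 to C7, C7 to N1, and N1 back to N6.

What sits at the reacting atoms? N6 carries a methyl group. C7 carries a phenyl ring, and that ring has a cyclopropyl group on the carbon next to the one bound to C7. N1, N2 and N9 carry no substituent; each is bonded to its two ring neighbours alone.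

Which bonds break? C7-N9 breaks, and N6-N2 breaks. These two cuts divide the ring into two fragments: N2 with N9, and N6 with N1 and C7. Atoms that stand apart in the ring stay unbonded in the products.

What do the two fragments become? N2 and N9 make up dinitrogen, `[N:2]#[N:9]`, with N2-N9 drawn as a triple bond. The other fragment is the open chain `C[N-:6][N+:1]#[C:7]c1ccccc1C1CC1`. In it, C7-N1 is drawn as a triple bond, N1 bears a formal positive charge, and N6 bears a formal negative charge beside its methyl group. C7 still holds the phenyl ring, and the cyclopropyl group is drawn on the same ring carbon as in the reactant.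

The geometries come from B3LYP-D3(BJ)/def2-SVP; the barriers, electronic energies in the gas phase, count from the reactant at its lowest located minimum. At B3LYP-D3(BJ)/def2-SVP this step's barrier is 42.8 kcal/mol, at ωB97M-V/def2-TZVP 50.3 kcal/mol: a move by +7.5 kcal/mol. The 125 steps of its class computed alike show +7.9 kcal/mol in the median for that change, eight of ten between +6.8 kcal/mol and +9.0 kcal/mol: this step lies inside that span. A next step of this class computed alike: its barrier at B3LYP-D3(BJ)/def2-SVP plus the class's median, give or take 1.1 kcal/mol, is what to expect at ωB97M-V/def2-TZVP: it held in eight of ten or more of these steps. Tried on this step: 50.7 kcal/mol expected, 50.3 kcal/mol found at ωB97M-V/def2-TZVP: off by 0.4 kcal/mol, inside the allowance.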